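`C[N+:4](=[CH2:7])[N-:2]C(=O)C(F)(F)F.C/[CH:9]=[CH:3]\CC#N>>C[N:4]1[CH2:7][C@@H:9](C)[C@@H:3](CC#N)[N:2]1C(=O)C(F)(F)F`

`C[N+:4](=[CH2:7])[N-:2]C(=O)C(F)(F)F.C/[CH:9]=[CH:3]\OC(F)(F)F>>C[N:4]1[CH2:7][C@@H:9](C)[C@@H:3](OC(F)(F)F)[N:2]1C(=O)C(F)(F)F`

The two reactions shown share their class: either one, taken from left to right as drawn, is a 1,3-dipolar cycloaddition of an azomethine imine to an alkene.

The single change between the two reactions is the group on C3: the cyanomethyl member carries a cyanomethyl group there, joined through its methylene carbon, and the trifluoromethoxy member carries a trifluoromethoxy group, joined through its oxygen. On the left-hand side of each reaction stand two separate molecules. One is the azomethine imine, shared by both members: N4 bears a methyl group, a positive formal charge and a double bond to the methylene carbon C7, and it is joined to N2, which bears a negative formal charge and a trifluoroacetyl group. The other is an alkene with a double bond between C9 and C3; C9 bears a methyl group, and C3 bears a hydrogen and the group that varies. On the right-hand side of each reaction stands one neutral molecule, built on a five-membered ring of N4, C7, C9, C3 and N2. Two bonds form, C7-C9 and N2-C3. C7-N4 drops to a single bond, and C9-C3 drops to a single bond; the two formal charges are gone. C9 and C3 are drawn with a defined configuration in the ring. The varied group stands on C3 on both sides, an atom whose bonds change: C3 is one end of the alkene double bond on the left-hand side and one end of the new bond N2-C3 on the right-hand side.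

The reaction energies compared are electronic ones, for the gas phase; which member has the lower, that is the more negative, reaction energy is said only for differences above 1.0 kcal/mol; at neither level is a structure relaxed again: reactants and products stand as optimised at B3LYP-D3(BJ)/def2-SVP; both reaction energies are defined alike: the difference between the separate, relaxed molecules of the two sides, with the left-hand side subtracted.

At B3LYP/def2-SVP the cyanomethyl member shows a reaction energy of -34.0 kcal/mol, the trifluoromethoxy member one of -36.3 kcal/mol: a difference of 2.3 kcal/mol, and the trifluoromethoxy member lies lower.

The reaction energies at B3LYP-D3(BJ)/def2-SVP are -45.8 kcal/mol (the cyanomethyl member) and -46.0 kcal/mol (the trifluoromethoxy member); the two differ by 0.2 kcal/mol: too close to call.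

Subtracting the cyanomethyl member's reaction energy from the trifluoromethoxy member's gives the energy of a formal exchange: the trifluoromethoxy member's reaction forwards, the cyanomethyl member's backwards.

The step from B3LYP/def2-SVP to B3LYP-D3(BJ)/def2-SVP changes the reaction energy of the cyanomethyl member by -11.8 kcal/mol and that of the trifluoromethoxy member by -9.7 kcal/mol; the difference was -2.3 kcal/mol and becomes -0.2 kcal/mol: a change of 2.1 kcal/mol.

From 146 reactions of this class 113 pairs were formed and counted: by size, reaction energies shift by 8.4 kcal/mol in the median and differences change by 0.6 kcal/mol; eight in ten differences change by no more than 1.3 kcal/mol; a lower member is named at B3LYP/def2-SVP in 79 pairs; at B3LYP-D3(BJ)/def2-SVP that member stays lower in 70, gives way in 1, and the call is too close in 8; this pair was itself counted.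

For one more pair from the class, no correction is applied: the difference at B3LYP/def2-SVP is taken over at B3LYP-D3(BJ)/def2-SVP, and eight times out of ten that misses by 1.3 kcal/mol or less; the ranking is kept in 70 of 79 ranked pairs; one reaction energy alone shifts by 8.4 kcal/mol in the median, at least double the 0.6 kcal/mol of a difference; the counts compare one setting with the other and give no verdict on either level.

Held against that rule, this pair's difference changes by 2.1 kcal/mol, outside the rule's 1.3 kcal/mol; the ranking that can be given at B3LYP/def2-SVP, with the trifluoromethoxy member lower, is too close to call at B3LYP-D3(BJ)/def2-SVP.

How often such an estimate holds was counted on some computed cases of the class; for further cases it may hold less often.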